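Here is the step, as drawn: `Clc1ccc(/[CH:1]=[S+:4]/[O-:6])cc1.C[C:8]#[C:7]C=O>>C[C:8]1=[C:7](C=O)[O:6][S:4][C@@H:1]1c1ccc(Cl)cc1`. The forecaster pictured a three-atom dipole in the carbon-sulfur-oxygen unit, and it pictured the triple bond as the partner that would take that dipole up. The step drawn here, read from left to right, is a 1,3-dipolar cycloaddition of a sulfine (a thiocarbonyl oxide) to an alkyne. Partner A is `[O-:6]/[S+:4]=[CH:1]/c1ccc(Cl)cc1`, which bears C1, S4 and O6, and partner B is `C[C:8]#[C:7]C=O`, which bears C7 and C8.

I read the drawing before anything else. C1 carries the chlorophenyl ring and a double bond to S4. S4 has a formal positive charge. O6 is bonded to S4 and has a formal negative charge. C7 and C8 are joined by a triple bond in partner B and by a double bond in the product. C8 carries the methyl group. C7 carries the aldehyde group. Two bonds form: C1-C8 and O6-C7. That closes a five-membered ring of C1, C8, C7, O6 and S4. C1-S4 drops to a single bond. Good. I have the atoms straight.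

Now I follow the forecaster. The forecaster reasoned that C1 would be the more nucleophilic end of partner A. It reasoned that O6 would be the harder, less polarizable end. The forecaster argued that the aldehyde group would make C8 the electrophilic site of partner B. So C1-C8 should be the shorter bond at the transition state, and O6-C7 should be much longer. The forecaster judged that the triple bond would have to bend at both ends. It reasoned that the sulfine would lose its conjugation on the way. The forecaster expected both costs to go into the barrier. The transition state should sit early, with both new bonds still long.

Now I turn to the calculation. It locates a saddle point with a single imaginary frequency of 393i cm-1. Along the path the bonds change in one stage. I commit to one bond at a time.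

The carbon-carbon contact comes up now. The optimised structure has a C1-C8 distance of 2.15 Å at the transition state. The forecast of 2.15 Å for C1-C8 is exactly the calculated value and counts as a hit. For scale, the path ends with a C1-C8 distance of 1.52 Å at the product end of the path.

Then the carbon-oxygen contact. Here the saddle point has an O6-C7 distance of 2.18 Å at the transition state. The forecast of 2.55 Å for O6-C7 is 0.37 Å longer than the calculated value. For scale again, the path ends with an O6-C7 distance of 1.37 Å at the product end of the path.

What does the motion across the saddle look like? Of the stretching of the two forming bonds in the imaginary mode, C1-C8 makes up 64%.

How far have the bonds come? I need the terms settled: the bond orders are of Wiberg's kind, in the IAO basis and the charges are IAO charges, at B3LYP-D3(BJ)/def2-SVP. The two new bonds carry a bond order of 0.37 for C1-C8 at the transition state and a bond order of 0.27 for O6-C7. The bonds of the old framework carry a bond order of 1.25 for C1-S4, a bond order of 2.34 for C8-C7 and a bond order of 1.16 for O6-S4. Back to the new pair: C1-C8 has covered 37% of the way to its product bond order, and O6-C7 has covered 25% of the way to its product bond order. On average the two forming bonds stand at 31% of their change in bond order. The blind forecast that the transition state would be early holds: the transition state is early.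

That settles the geometry, and I move to energies. What follows is electronic energy at ωB97M-V/def2-TZVP on geometries from B3LYP-D3(BJ)/def2-SVP in the gas phase wherever nothing else is named, with each barrier counted from the separated molecules. I check the orbitals of the partners next. The gap from the HOMO of partner A to the LUMO of partner B at B3LYP-D3(BJ)/def2-SVP, 4.5 eV, and the gap from the HOMO of partner B to the LUMO of partner A at B3LYP-D3(BJ)/def2-SVP, 4.6 eV, are about the same.

What does it cost to reach the saddle shape? The electronic distortion energy of partner A at B3LYP-D3(BJ)/def2-SVP in the gas phase, 11.7 kcal/mol, and that of partner B, 11.7 kcal/mol, are about the same. Against that cost stands an electronic interaction energy of -15.0 kcal/mol between the two distorted partners at the transition state at B3LYP-D3(BJ)/def2-SVP in the gas phase. The 11.7 kcal/mol of electronic energy to distort partner A, the 11.7 kcal/mol of electronic energy to distort partner B and the electronic interaction energy of -15.0 kcal/mol between them add up to the barrier of 8.4 kcal/mol in electronic energy above the separated molecules at B3LYP-D3(BJ)/def2-SVP in the gas phase.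

Across the whole step, the calculation has a reaction energy of -52.5 kcal/mol in electronic energy between the separate, relaxed molecules of the two sides at ωB97M-V/def2-TZVP//B3LYP-D3(BJ)/def2-SVP in the gas phase.

One number remains, the climb itself. The calculation arrives at a barrier in electronic energy above the separated molecules at ωB97M-V/def2-TZVP//B3LYP-D3(BJ)/def2-SVP in the gas phase that comes to 18.0 kcal/mol. The blind forecast of 17.5 kcal/mol for the barrier in electronic energy above the separated molecules at ωB97M-V/def2-TZVP//B3LYP-D3(BJ)/def2-SVP in the gas phase lies 0.5 kcal/mol under the calculated value and counts as a hit.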